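How far apart do the two barriers of this step lie, and what margin do I keep on a further step of its kind?

Let us take the reaction as drawn, because the groups on the reacting atoms can be read straight off it: `C=[C:6](C(C)=[C:1]=[NH:3])[CH2:4][OH:9]>>[O:9]=[CH2:4].C=[C:6]1C(C)=[C:1]1[NH2:3]`.

The steps classed with this one are steps that start from one molecule, taken from a public data set and computed anew; they share one pattern of bonds with it: a carbon-carbon bond forms, a hydrogen-nitrogen bond forms, a carbon-carbon bond breaks, a hydrogen-oxygen bond breaks, a carbon-oxygen single bond becomes a double bond and a carbon-nitrogen double bond becomes a single bond.

Membership goes by the changing bonds and by which of them share an atom, not by what else the molecule bears; the largest member has 10 non-hydrogen atoms.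

Start with the groups on the reacting atoms. The reactant is one open-chain molecule, and C6 is an alkene carbon: it carries a terminal methylene group through a double bond, the carbon C4, and the carbon next to C1, which bears a methyl group. C4 carries the hydroxyl group, made up of O9 and H9. The methyl-bearing carbon is double-bonded to C1, and C1 is double-bonded in turn to N3, so C1 stands in the middle of a cumulated chain of two carbons and a nitrogen. N3 closes that chain and carries one hydrogen.

In the step, C6-C1 forms and C4-C6 breaks. N3-H9 forms and O9-H9 breaks. C4-O9 rises to a double bond, and N3-C1 drops to a single bond. At the saddle point, the reacting atoms C6, C1, N3, H9, O9 and C4 form a ring of six atoms.

Two molecules result. One is formaldehyde, made of C4 and O9. The other holds a new three-membered carbon ring, in which C6 keeps its methylene group and C1 bears an amino group containing N3 and H9.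

The two barriers are taken from the minimum at the reactant end of the path; one level serves throughout, B3LYP-D3(BJ)/def2-SVP, for geometries and harmonic frequencies too; free energies are for an ideal gas at 1 atm, 298.15 K; in this class one molecule passes through the saddle point.

Three terms lead from the electronic barrier to the free energy of activation: zero-point energy, thermal enthalpy, and minus the temperature times the entropy, each as a change.

-4.2 kcal/mol: that is the correction of this step, whose barrier is 74.5 kcal/mol in electronic energy and 70.3 kcal/mol in free energy.

The class is counted over 30 steps: their median correction is -2.8 kcal/mol, and four in five of them fall between -4.2 kcal/mol and -1.8 kcal/mol; the step told here lies at the lower end of that range.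

An estimate for a further step of the class: its electronic barrier with 2.8 kcal/mol taken off, give or take 1.4 kcal/mol; at least four counted steps in five bear that out.

What the median correction gives here, 71.7 kcal/mol, misses the computed 70.3 kcal/mol by 1.4 kcal/mol: inside the margin.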